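Bonds to make in `C/[N+:9]([O-:5])=[CH:6]/C1CC1.c1coc(C[C:3]#[CH:8])n1>>C[N:9]1[O:5][C:3](Cc2ncco2)=[CH:8][C@@H:6]1C1CC1`: C6-C8 and O5-C3. C6-N9 drops to a single bond, and C8-C3 is drawn triple on the left and double on the right. As drawn, from left to right, this step is a 1,3-dipolar cycloaddition of a nitrone to an alkyne.

Reading the partners atom by atom, for later me. In `C/[N+:9]([O-:5])=[CH:6]/C1CC1`, N9 carries a methyl group, O5 and the formal plus charge, and O5 carries the formal minus charge. C6 is double-bonded to N9 and bears one hydrogen and the cyclopropyl ring. In `c1coc(C[C:3]#[CH:8])n1`, C8 is the terminal alkyne carbon with its hydrogen, and C3 is the inner alkyne carbon. A methylene group links C3 to the oxazole ring.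

Now the other side, `C[N:9]1[O:5][C:3](Cc2ncco2)=[CH:8][C@@H:6]1C1CC1`. C6 is joined to C8, and O5 is joined to C3, so the terminal carbon ends up on the carbon of the cyclopropyl side and the inner carbon ends up on oxygen. The new ring runs N9, O5, C3, C8, C6 and back to N9. N9 and O5 stay joined, and both formal charges are gone as drawn. C3 keeps the methylene group, C8 keeps its hydrogen, and C6 is drawn as a stereocentre. The cyclopropyl and oxazole rings are drawn unchanged on both sides.

Conventions for these notes: unless the sentence names something else, read every energy as electronic energy at B3LYP-D3(BJ)/def2-SVP in the gas phase and every barrier as measured from the complex of the two partners. Also, bond orders are Wiberg bond orders in the IAO basis. The path has a single stage.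

Now along the path, from the reactant end. Where does the transition state lie? 40% of the stretch of the path in which the bonds change lies before the transition state. Look at C6-C8 and O5-C3 there: once 40% of the stretch of the path in which the bonds change lies behind, the electronic energy at B3LYP-D3(BJ)/def2-SVP in the gas phase has come to 17.3 kcal/mol above the complex of the two partners; C6-C8 measures 2.18 Å (bond order 0.34), O5-C3 measures 2.12 Å (0.30).

How high is the barrier? The calculation has a 17.3 kcal/mol barrier in electronic energy above the complex of the two partners at B3LYP-D3(BJ)/def2-SVP in the gas phase. Beside it stands a 19.4 kcal/mol barrier in electronic energy above the complex of the two partners at ωB97M-V/def2-TZVP//B3LYP-D3(BJ)/def2-SVP in the gas phase.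

How far have the forming bonds come at the transition state, going by bond order? The two forming bonds have made 32% of their change in bond order at the transition state, on average: by that measure (under 40% early, over 60% late) it is early; where it lies on the way, in per cent of the stretch, is another measure.

Now back to C6-C8 and O5-C3: once 99% of the stretch of the path in which the bonds change lies behind, the electronic energy at B3LYP-D3(BJ)/def2-SVP in the gas phase has come to 30.7 kcal/mol below the complex of the two partners; C6-C8 measures 1.57 Å (bond order 0.96), O5-C3 measures 1.44 Å (0.98). The point at 99% of that stretch is not the path's end: its energy stands 8.4 kcal/mol above the minimum at the product end of the path. For the whole step the calculation gives a reaction energy of -39.1 kcal/mol in electronic energy between the minima at the two ends of the path at B3LYP-D3(BJ)/def2-SVP in the gas phase.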